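For the step `C/[N+:9]([CH2-:6])=[CH:7]/[C:1](C)=O.c1cc([C:5]#[CH:2])ccn1>>C[N:9]1[CH2:6][CH:2]=[C:5](c2ccncc2)[C@@H:7]1[C:1](C)=O`, how high is the barrier, how long are the two forming bonds at the transition state, and where on the path does that state lie?

At first sight the forecaster reasoned that the acetyl group on C7 would draw negative charge away from that carbon and leave the bare methylene end C6 as the better nucleophile. The step drawn here, read from left to right, is a 1,3-dipolar cycloaddition of an azomethine ylide to an alkyne. Partner A is `[CH2-:6]/[N+:9](C)=[CH:7]\[C:1](C)=O`, which bears C1, C6, C7 and N9, and partner B is `[CH:2]#[C:5]c1ccncc1`, which bears C2 and C5. N9 stands between C6 and C7, and C7 carries the acetyl group. C2 is the terminal carbon of the triple bond, and C5 carries the pyridine ring. The bonds C6-C2 and C7-C5 form. The drawn product holds a five-membered ring.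

The forecaster judged the pyridine ring to be electron-poor, and it reasoned that the alkyne should accept charge at C2. It reasoned that the negative charge developing on C5 would spread into the ring. The forecaster expected C6-C2 to be the tighter contact at the transition state. The forecaster argued that C7-C5 should stay noticeably longer because it would join the two substituted carbons. For the height of the climb, the forecaster reasoned that the stabilised ylide would be a somewhat reluctant partner. It judged that the electron-poor ring should activate the alkyne, and it guessed a figure for the barrier from these two effects. The forecaster expected a strongly exothermic ring closure, so it concluded that the transition state should lie early, with long forming bonds.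

The setting, unless another is named: electronic energy, PBE0-D3(BJ)/def2-TZVP//B3LYP-D3(BJ)/def2-SVP, the gas phase, with a barrier measured from the separated molecules. For the step as a whole the calculation finds a reaction energy of -73.5 kcal/mol between the separate, relaxed molecules of the two sides, in electronic energy at PBE0-D3(BJ)/def2-TZVP//B3LYP-D3(BJ)/def2-SVP in the gas phase. The saddle point of the path has a barrier of 7.0 kcal/mol above the complex of the two partners, in electronic energy at PBE0-D3(BJ)/def2-TZVP//B3LYP-D3(BJ)/def2-SVP in the gas phase. For the separated molecules the same saddle point has a barrier of 0.2 kcal/mol above the separated molecules, in electronic energy at PBE0-D3(BJ)/def2-TZVP//B3LYP-D3(BJ)/def2-SVP in the gas phase. The blind forecast of 12.0 kcal/mol for the barrier in electronic energy above the separated molecules at PBE0-D3(BJ)/def2-TZVP//B3LYP-D3(BJ)/def2-SVP in the gas phase came out 11.8 kcal/mol too high.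

The next question is the geometry of that saddle point. The optimised structure has a C7-C5 distance of 2.80 Å at the transition state, and the forecast of 2.45 Å for C7-C5 came out 0.35 Å too short. The second forming bond shows a C6-C2 distance of 2.20 Å, and the forecast of 2.20 Å for C6-C2 came out exactly right, which counts as a hit. The finished ring has a C7-C5 distance of 1.54 Å at the product end of the path and a C6-C2 distance of 1.51 Å.

The last question is the position of the saddle point on the path. The bond orders are of Wiberg's kind, in the IAO basis and the charges are IAO charges, at B3LYP-D3(BJ)/def2-SVP. The path runs in one stage. The saddle point carries a C7-C5 bond order of 0.12 at the transition state and a C6-C2 bond order of 0.31. Among the bonds of the old frameworks it has a C5-C2 bond order of 2.53, a C7-C1 bond order of 1.17 and a C6-N9 bond order of 1.37. Along the path C6-C2 changes before C7-C5.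

Two frontier levels face each other across the partners, the HOMO of partner A at -5.2 eV at B3LYP-D3(BJ)/def2-SVP and the LUMO of partner B at -1.7 eV at B3LYP-D3(BJ)/def2-SVP. The gap from the HOMO of partner B to the LUMO of partner A at B3LYP-D3(BJ)/def2-SVP, 5.9 eV, is larger than the gap from the HOMO of partner A to the LUMO of partner B at B3LYP-D3(BJ)/def2-SVP, 3.5 eV. Charge crosses between the two molecules at the saddle point: partner A has given up 0.13 e of charge at the transition state, and partner B has taken up 0.13 e of charge at the transition state.

In terms of progress, C7-C5 stands at 12% of its change in bond order at the transition state, and C6-C2 stands at 31% of its change in bond order. On average the two forming bonds stand at 21% of their change in bond order. The blind forecast that the transition state would be early holds: the saddle point is early.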